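In `COC(C[C:7]#[CH:6])OC.C[S:3][OH:5]>>COC(C[C:7](=[CH2:6])[S@:3](C)=[O:5])OC` the bonds to be made are C6-H5 and C7-S3, and the bond to be broken is O5-H5. The step drawn here, read from left to right, is a syn addition of a sulfenic acid to an alkyne over five centres, giving the vinyl sulfoxide. The alkyne partner is a four-carbon chain. Its terminal carbon C6 carries one hydrogen, and C7, joined to C6 by the triple bond, carries a methylene group. That methylene links C7 to an acetal carbon bearing two methoxy groups and one hydrogen. The other partner is the sulfenic acid, the smaller of the two molecules: sulfur atom S3 has a methyl group and a single bond to O5, and O5 carries H5. Sulfur goes to the inner alkyne carbon and H5 to the terminal one. In the product C6-C7 is drawn as a double bond, and C6 is a terminal methylene carbon with the former H5 as its second hydrogen. C7 bears the sulfur and the chain, and S3 now holds its methyl group, C7 and a double bond to O5, drawn as a stereocentre.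

Gas phase, electronic energies, barriers from the separated molecules; the geometries come from B3LYP-D3(BJ)/def2-SVP. 13.4 kcal/mol at M06-2X/def2-TZVP, 12.8 kcal/mol at ωB97M-V/def2-TZVP: this step's barrier moves by -0.6 kcal/mol between the two. Computed alike, 338 steps of its class show a median move of -0.6 kcal/mol; between -1.1 kcal/mol and -0.3 kcal/mol fall eight of ten moves: this step lies inside that span. Take what M06-2X/def2-TZVP gives for the barrier of a next step computed alike, add the class's median, and the result estimates the ωB97M-V/def2-TZVP barrier within an allowance of 0.5 kcal/mol: it held in eight of ten or more of these steps. Left as they are, this step's two barriers are 0.6 kcal/mol apart; the sum comes to 12.8 kcal/mol with the median, 0.0 kcal/mol away: within the allowance. This step is one of the 338 steps counted.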